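In `C[C-:4]=[N+:8]=[C:6](C)C` one methyl group sits on C4 and two sit on C6, and these carbons are the two ends of a chain of double bonds through N8; C4 bears the formal negative charge and N8 the formal positive one. In the formamide `N[CH:7]=O` the carbon C7 carries an amino group, an oxo group and the hydrogen H7. The reaction as drawn is `C[C-:4]=[N+:8]=[C:6](C)C.N[CH:7]=O>>C/[CH:4]=[N:8]/[C:6](C)(C)[C:7](N)=O`. The steps of one class all share one pattern of changing bonds between the same elements; in this step a carbon-carbon bond forms, a carbon-hydrogen bond forms, a carbon-hydrogen bond breaks and a carbon-nitrogen double bond becomes a single bond; the members are steps that start from two molecules, taken from a public data set and computed anew. In the steps of one class the same bonds change and the same ones share an atom; the members have at most 9 non-hydrogen atoms.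

Formamide meets the chain with a single carbon and the hydrogen on that carbon, and each of these two atoms ends on a different carbon end of the chain. The C7-H7 bond breaks, and H7 is taken up at C4, where the C4-H7 bond forms. At the other end of the chain the new C6-C7 bond forms, and C6-N8 drops to a single bond. The product `C/[CH:4]=[N:8]/[C:6](C)(C)[C:7](N)=O` is one neutral molecule that holds every atom of both reactants. C4 now bears the former H7 and a methyl group. C6 is a saturated carbon with four carbon and nitrogen neighbours: two methyl groups, N8 and C7. C7 bears C6 in place of H7 and is the carbon of a primary amide group.

Both barriers are electronic energies in the gas phase, counted from the separated molecules, on geometries from B3LYP-D3(BJ)/def2-SVP. From M06-2X/def2-TZVP to ωB97M-V/def2-TZVP this step's barrier goes from 20.9 kcal/mol to 19.6 kcal/mol: by -1.3 kcal/mol. The class's own record, 54 steps computed alike: a median move of -1.4 kcal/mol, eight of ten from -2.1 kcal/mol to -0.5 kcal/mol: this step lies inside that span. For a next step computed alike expect the barrier at ωB97M-V/def2-TZVP within 0.9 kcal/mol of its barrier at M06-2X/def2-TZVP plus the class's median: the sum lay that near in eight of ten or more of the steps counted. Taken as it is, this step's barrier at M06-2X/def2-TZVP misses the one at ωB97M-V/def2-TZVP by 1.3 kcal/mol; adding the median gives 19.5 kcal/mol and leaves 0.1 kcal/mol: within the allowance. This step is itself among the 54 steps counted.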